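`C[C@H:2]1[CH:8]=[C:6](F)[CH2:7][S:4]1(=O)=O>>C/[CH:2]=[CH:8]\[C:6](F)=[CH2:7].O=[S:4]=O`

`C[C@H:2]1[CH:8]=[C:6](Cl)[CH2:7][S:4]1(=O)=O>>C/[CH:2]=[CH:8]\[C:6](Cl)=[CH2:7].O=[S:4]=O`

The two reactions shown share their class: either one, taken from left to right as drawn, is a cheletropic loss of sulfur dioxide from a 3-sulfolene to a diene.

The skeleton is the same in the fluoro member and the chloro member. On the left-hand side of each stands one five-membered ring, built from S4, C2, C8, C6 and C7, with two oxygens on S4, a methyl group on C2 and a double bond between C8 and C6. On the right-hand side stand two separate molecules: an open-chain diene and sulfur dioxide, which holds S4. Two bonds break, C2-S4 and C7-S4, so the ring is gone. C2-C8 rises to a double bond, C6-C7 rises to a double bond, and C8-C6 drops to a single bond. The one group changed is the halogen on C6: fluorine in the fluoro member, chlorine in the chloro member. On the left-hand side, C6 is a ring carbon of the double bond, and the halogen sits directly on this atom whose bonds change, next to C7 and C8. On the right-hand side, it stays on C6, now an inner carbon of the diene.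

Lower means more negative or less positive, and a lower member is named only where the two differ by more than 1.0 kcal/mol; what is compared throughout is the electronic reaction energy in the gas phase; the structures of reactants and products were optimised once, at B3LYP-D3(BJ)/def2-SVP, and both levels use them; a reaction energy is, for both members, the difference between the separate, relaxed molecules of the two sides, left-hand side subtracted from right-hand side.

For the reaction energy at B3LYP-D3(BJ)/def2-SVP the calculation returns 5.5 kcal/mol for the fluoro member and 9.6 kcal/mol for the chloro member: the fluoro member is lower in reaction energy by 4.1 kcal/mol.

At B3LYP-D3(BJ)/def2-TZVP the fluoro member shows a reaction energy of 10.6 kcal/mol, the chloro member one of 14.9 kcal/mol; the fluoro member's reaction energy is the lower of the two, by 4.3 kcal/mol.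

Run the chloro member's reaction forwards and the fluoro member's backwards, on paper: the energy of that exchange is the chloro member's reaction energy less the fluoro member's.

As the level changes, the fluoro member's reaction energy shifts by +5.1 kcal/mol, the chloro member's by +5.3 kcal/mol; with its sign, the difference is +4.1 kcal/mol before and +4.3 kcal/mol after the change, 0.2 kcal/mol apart.

In this class, where 397 pairs of 293 reactions are counted, signs aside, the median is 4.3 kcal/mol for a reaction energy's shift and 0.5 kcal/mol for a difference's change, and 1.1 kcal/mol bounds the change in eight pairs out of ten; for the 300 pairs that can be ranked at B3LYP-D3(BJ)/def2-SVP, the ranking at B3LYP-D3(BJ)/def2-TZVP is the same in 274, reversed in none and too close to call in 26; this pair is part of that count.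

For one more pair from the class, no correction is applied: the difference at B3LYP-D3(BJ)/def2-SVP is taken over at B3LYP-D3(BJ)/def2-TZVP, and eight times out of ten that misses by 1.1 kcal/mol or less; in 274 of the 300 ranked pairs the lower member stays the same; single reaction energies are shifted at least twice as much, 4.3 kcal/mol against 0.5 kcal/mol in the median; whether either level is right in itself, these counts do not say.

For this pair the rule is off by 0.2 kcal/mol, a miss within the 1.1 kcal/mol that covers eight pairs in ten; at B3LYP-D3(BJ)/def2-SVP as at B3LYP-D3(BJ)/def2-TZVP, the lower reaction energy belongs to the fluoro member.

How often such an estimate holds was counted on some computed cases of the class; for further cases it may hold less often.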